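`CC(C)/[CH:1]=[S+:9]/[O-:5].FC(F)(F)[C:2]#[CH:8]>>CC(C)[C@H:1]1[S:9][O:5][C:2](C(F)(F)F)=[CH:8]1`

`Clc1ccc(/[CH:1]=[S+:9]/[O-:5])cc1.FC(F)(F)[C:2]#[CH:8]>>FC(F)(F)[C:2]1=[CH:8][C@H:1](c2ccc(Cl)cc2)[S:9][O:5]1`

Each of the two reactions drawn here, read from left to right, is a 1,3-dipolar cycloaddition of a sulfine (a thiocarbonyl oxide) to an alkyne.

One change between the two drawings: the group on C1 is isopropyl in the isopropyl member and 4-chlorophenyl in the 4-chlorophenyl member. All other atoms are the same in both. In each member C1 is the sulfine carbon, bearing one hydrogen and double-bonded to S9. S9 carries the formal positive charge and is bonded to O5, which carries the formal negative charge. The partner is the same molecule in both members, a terminal alkyne: C8 bears the hydrogen, C8 is triple-bonded to C2, and C2 bears a trifluoromethyl group.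

Two bonds form in each member, C1-C8 and O5-C2. C1-S9 drops to a single bond. C8-C2 drops to a double bond. The changed group sits directly on C1, an atom that gains a bond, so it stands on a reacting atom. The isopropyl group is attached through its central carbon. The 4-chlorophenyl group is attached through a ring carbon, and its chlorine sits on the ring carbon opposite, further off from the reacting atoms.

Each product is a neutral five-membered ring running C1, S9, O5, C2, C8 and back to C1. In that ring C2 bears the trifluoromethyl group and O5, and it is double-bonded to C8. C1 is a stereocentre carrying hydrogen, the changed group, S9 and C8.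

The numbers compared are electronic energies in the gas phase; one set of geometries, from B3LYP-D3(BJ)/def2-SVP, serves both levels; the zero of both barriers is the separated molecules; at 1.0 kcal/mol or less a gap counts as too close to call.

At M06-2X/def2-TZVP the barrier is 19.3 kcal/mol for the isopropyl member and 17.7 kcal/mol for the 4-chlorophenyl member; the 4-chlorophenyl member's is the lower by 1.6 kcal/mol.

The isopropyl member's barrier stands at 19.2 kcal/mol and the 4-chlorophenyl member's at 17.0 kcal/mol at ωB97M-V/def2-TZVP: the two lie 2.2 kcal/mol apart, and the 4-chlorophenyl member has the lower barrier.

Between M06-2X/def2-TZVP and ωB97M-V/def2-TZVP the two barriers move by -0.1 kcal/mol (the isopropyl member) and -0.7 kcal/mol (the 4-chlorophenyl member); the gap, the 4-chlorophenyl member's barrier less the isopropyl member's, goes from -1.6 kcal/mol to -2.2 kcal/mol: a move of 0.6 kcal/mol.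

With 566 pairs of 461 reactions of this class counted, the sizes of the moves have these medians: 0.6 kcal/mol for a barrier, 0.2 kcal/mol for a gap; for eight of ten gaps the move is 0.5 kcal/mol or less; the order that is called at M06-2X/def2-TZVP, in 259 pairs, stands at ωB97M-V/def2-TZVP in 251, is turned round in none and is too close to call in 8; the count takes in this pair too.

If a further pair of this class is in question, what the gap is at M06-2X/def2-TZVP serves as the estimate at ωB97M-V/def2-TZVP, and eight of ten stay within 0.5 kcal/mol of that; a barrier by itself moves by 0.6 kcal/mol in the median, at least twice as far as a gap (0.2 kcal/mol); what is counted is what the change of level does to a pair's gap, not the error of either level.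

This pair's gap moves by 0.6 kcal/mol, beyond the allowance of 0.5 kcal/mol; the order of the two holds, with the 4-chlorophenyl member the lower at M06-2X/def2-TZVP as at ωB97M-V/def2-TZVP.

How often such an estimate holds was counted on some computed cases of the class; for further cases it may hold less often.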